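In `Br[c:3]1o[cH:4][cH:8][cH:5]1.COC(=O)C[CH:9]=[O:7]>>COC(=O)C[C@H:9]1[C@@H:4]2O[C@@:3](Br)([CH:5]=[CH:8]2)[O:7]1` no bond has to break outright, and two have to be made: C4-C9 forms and C3-O7 forms. C4 and C3 are the two ring carbons joined to the ring oxygen of the five-membered ring, and C3 carries the bromine. C9 and O7 are the carbon and oxygen of the aldehyde group, and a methylene joins C9 to the ester group.

The rest is a reshuffling of bonds already in place. C9-O7 drops to a single bond. C4-C8 drops to a single bond, C5-C3 drops to a single bond, and C8-C5 rises to a double bond. We can read the product off the board: C3, C5, C8, C4, C9 and O7 make a new six-membered ring, the old ring oxygen bridges C3 and C4, and C3 now carries O7, the ring oxygen and the bromine. As drawn, from left to right, this step is a hetero-Diels-Alder reaction of a diene with a heterodienophile. At the transition state the reacting atoms form a ring of six atoms, and its shape is endo.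

So what do we want to ask? How high is the saddle point above the two molecules we start from? What becomes of that number when we keep the geometries and change only the way we evaluate the energy? And where does the path end?

We need one convention before any number goes up. Here the level is ωB97M-V/def2-TZVP//B3LYP-D3(BJ)/def2-SVP in the gas phase, energies are told in electronic energy and a barrier is measured from the separated molecules, save where something else is named. The calculation gives a 21.6 kcal/mol barrier in electronic energy above the separated molecules at ωB97M-V/def2-TZVP//B3LYP-D3(BJ)/def2-SVP in the gas phase.

Now let us hold the structures still and look along the row of methods. With the saddle point and the minima on both sides kept as optimised at B3LYP-D3(BJ)/def2-SVP, the barrier in electronic energy above the separated molecules in the gas phase comes to 19.8 kcal/mol at B3LYP-D3(BJ)/def2-SVP, 25.9 kcal/mol at B3LYP/6-31G(d), 23.3 kcal/mol at M06-2X/def2-TZVP, 21.9 kcal/mol at ωB97X-D/def2-SVP and 21.6 kcal/mol at ωB97M-V/def2-TZVP. We can read each of these against the level that made the geometries. Going from B3LYP-D3(BJ)/def2-SVP to B3LYP/6-31G(d)//B3LYP-D3(BJ)/def2-SVP, in electronic energy in the gas phase, raises the barrier, counted from the separated molecules, by 6.1 kcal/mol. Next on the board, going from B3LYP-D3(BJ)/def2-SVP to M06-2X/def2-TZVP//B3LYP-D3(BJ)/def2-SVP, in electronic energy in the gas phase, raises the barrier, counted from the separated molecules, by 3.5 kcal/mol. Likewise, going from B3LYP-D3(BJ)/def2-SVP to ωB97X-D/def2-SVP//B3LYP-D3(BJ)/def2-SVP, in electronic energy in the gas phase, raises the barrier, counted from the separated molecules, by 2.1 kcal/mol.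

Now the other end of the path. The step ends with a reaction energy of 1.9 kcal/mol in electronic energy between the minima at the two ends of the path at ωB97M-V/def2-TZVP//B3LYP-D3(BJ)/def2-SVP in the gas phase. We also find a reaction energy of 8.8 kcal/mol in electronic energy between the minima at the two ends of the path at B3LYP-D3(BJ)/def2-SVP in the gas phase.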